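Two bonds have to break in `CC(=O)[C@@H]1[C@@H](Cl)[C@H:8]2[CH:4]=[CH:6][C@@H:7]1[C:9](=O)[O:2]2>>O=[C:9]=[O:2].CC(=O)[C@@H]1[C@@H](Cl)[CH:8]=[CH:4][CH:6]=[CH:7]1`: C7-C9 and C8-O2; the bonds to be made are the second links of C7-C6, C4-C8 and O2-C9.

The step drawn here, read from left to right, is a retro-Diels-Alder loss of carbon dioxide from the bicyclic adduct of a 2-pyrone and an alkene.

The reactant `CC(=O)[C@@H]1[C@@H](Cl)[C@H:8]2[CH:4]=[CH:6][C@@H:7]1[C:9](=O)[O:2]2` is a bicyclic lactone with C7 and C8 as its bridgehead carbons, each bearing one hydrogen. Three two-atom bridges link them. The first is the double bond C6-C4, with C6 bonded to C7, C4 bonded to C8, and one hydrogen on each. The second is the ester bridge, in which C9 is bonded to C7, O2 is bonded to C8, and C9 also carries a carbonyl oxygen. The third is a saturated bridge of two unlabelled carbons: the one bonded to C7 carries an acetyl group, and the one bonded to C8 carries a chlorine atom. With C7-C9 and C8-O2 broken, C9 and O2 leave as carbon dioxide `O=[C:9]=[O:2]`, in which O2-C9 rises to a double bond. The six-membered carbocycle `CC(=O)[C@H]1[CH:7]=[CH:6][CH:4]=[CH:8][C@@H]1Cl` is new in its two double bonds, C4-C8 and C7-C6, which are joined through C6-C4, now dropped to a single bond.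

Counted from the reactant at its lowest located minimum: electronic energies, gas phase, geometries from B3LYP-D3(BJ)/def2-SVP throughout. Between M06-2X/def2-TZVP and ωB97M-V/def2-TZVP this step's barrier moves by -0.6 kcal/mol: from 38.8 kcal/mol to 38.2 kcal/mol. Its class, 244 steps computed alike, has a median of -0.5 kcal/mol for that change, with eight of ten from -0.7 kcal/mol to -0.2 kcal/mol: this step lies inside that span. For a next step computed alike expect the barrier at ωB97M-V/def2-TZVP within 0.3 kcal/mol of its barrier at M06-2X/def2-TZVP plus the class's median: it held in eight of ten or more of these steps. If nothing is added, this step's barrier at M06-2X/def2-TZVP is 0.6 kcal/mol off the one at ωB97M-V/def2-TZVP; the sum with the median, 38.3 kcal/mol, is 0.1 kcal/mol off, within the allowance. This step is not among the 244 steps counted.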